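We begin with what the forecaster could see: the structures, the bonds that change, the level, the medium and the question asked, and none of the numbers of the calculation. Here is the drawing on our board: `CC[N:5]=[N+:6]=[N-:7].c1cc(C[C:8]#[CH:3])co1>>CC[n:5]1[n:6][n:7][cH:3][c:8]1Cc1ccoc1`. As drawn, from left to right, this step is a 1,3-dipolar cycloaddition of an azide to an alkyne. Partner A is `CC[N:5]=[N+:6]=[N-:7]`, which bears N5, N6 and N7, and partner B is `[CH:3]#[C:8]Cc1ccoc1`, which bears C3 and C8.

Let us read the drawing slowly. Partner A is a chain of three nitrogens, with an ethyl group on N5. Partner B ends in a triple bond between C8 and C3. C3 carries a hydrogen, and C8 carries a methylene that links it to a five-membered ring with one oxygen in it. Two bonds must form, N5-C8 and N7-C3, and they close a ring of five atoms: N5, N6, N7, C3 and C8. In the product the ethyl group and the methylene stand on neighbouring ring atoms.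

Now let us follow the forecaster from those structures. It reasoned that neither partner is activated. The forecaster argued that the methylene should insulate the oxygen ring from the triple bond. It expected a large frontier orbital gap with no push-pull polarization. It expected a barrier in the range that it thought normal for unactivated partners in the gas phase. The forecaster reasoned that putting C8 next to N5 should add some cost, and it judged that the barrier should lie a little above the middle of that range.

The forecaster then thought about the two new contacts. It mistook N7 for the more nucleophilic end of the dipole, which in an azide is the substituted nitrogen, here N5. It thought that C3 should be the more accessible carbon, and it expected N7-C3 to be the shorter contact at the transition state. It expected the N5-C8 contact between the two substituted atoms to be the longer of the two.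

Last came the look of the transition state. The forecaster pictured long partial bonds, an alkyne only modestly bent and an azide just beginning to curve. It concluded that the transition state should be central.

Now we turn to the calculation, and the height comes first. Unless something else is named, an energy here is an electronic energy at ωB97M-V/def2-TZVP on geometries from B3LYP-D3(BJ)/def2-SVP in the gas phase and a barrier is counted from the complex of the two partners. We can split a height into the cost of reshaping each partner and the interaction between the reshaped pair. The 18.9 kcal/mol of electronic energy to distort partner A, the 8.2 kcal/mol of electronic energy to distort partner B and the electronic interaction energy of -15.4 kcal/mol between them add up to the barrier of 11.7 kcal/mol in electronic energy above the separated molecules at B3LYP-D3(BJ)/def2-SVP in the gas phase. Now for the figure that our first question was about. In the calculation we find a barrier of 23.4 kcal/mol at ωB97M-V/def2-TZVP//B3LYP-D3(BJ)/def2-SVP in the gas phase, in electronic energy, above the complex of the two partners. The blind forecast of 24.5 kcal/mol for the barrier in electronic energy above the complex of the two partners at ωB97M-V/def2-TZVP//B3LYP-D3(BJ)/def2-SVP in the gas phase came out 1.1 kcal/mol too high, which counts as a hit.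

What about the step as a whole? For the two ends of the path we have a reaction energy of -70.9 kcal/mol at ωB97M-V/def2-TZVP//B3LYP-D3(BJ)/def2-SVP in the gas phase, in electronic energy, between the minima at the two ends of the path. And what lies between those ends? The path runs in one stage.

Let us draw the saddle point, beginning with the contact between the two substituted atoms. The optimised structure has N5-C8 at 2.21 Å at the transition state. The forecast of 2.30 Å for N5-C8 came out 0.09 Å too long, which counts as a hit.

The other contact goes on the board next. Here the optimised structure shows N7-C3 at 2.13 Å. The forecast of 2.15 Å for N7-C3 came out 0.02 Å too long, which counts as a hit. N7-C3 at the transition state, 2.13 Å, is shorter than N5-C8, 2.21 Å. In the finished ring we write down N5-C8 at 1.36 Å at the product end of the path and N7-C3 at 1.36 Å.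

Lengths alone give us only part of the look of the saddle point, and we need one more convention on the board. By bond order is meant the Wiberg bond order in the IAO basis, by charge the IAO charge, at B3LYP-D3(BJ)/def2-SVP. We start with the two carbons of partner B. For C8 the calculation has a charge of -0.02 e on C8 at the reactant end of the path beside a charge of 0.00 e on C8 at the transition state. For C3 it has a charge of -0.24 e on C3 at the reactant end of the path beside a charge of -0.23 e on C3 at the transition state.

Now the bonds themselves. The two new contacts stand at N5-C8 with a bond order of 0.26 and N7-C3 with a bond order of 0.32. Inside the partners we write N5-N6 with a bond order of 1.48, N6-N7 with a bond order of 2.08 and C8-C3 with a bond order of 2.54. We can put the new contacts on a scale from reactant to product. N5-C8 has covered 20% of the way to its product bond order, and N7-C3 has covered 24% of the way to its product bond order. N7-C3 and N5-C8 are about equally far along at the transition state. The two forming bonds have made 22% of their change in bond order on average at the transition state. The blind forecast that the transition state would be central does not hold: this is an early transition state.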